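Seeing `COC(=O)Cc1ccc[n:8]c1.[CH2:4]1[O:2][O:1]1>>COC(=O)Cc1ccc[n+:8]([O-:2])c1.[CH2:4]=[O:1]`, the forecaster thought of the lone pair on N8 reaching for the ring oxygen O2. The step drawn here, read from left to right, is an oxidation of a pyridine at nitrogen to its N-oxide by a dioxirane. Partner A is `COC(=O)Cc1ccc[n:8]c1`, which bears N8, and partner B is `[CH2:4]1[O:2][O:1]1`, which bears O1, O2 and C4.

In partner A a six-membered ring holds N8, and a methylene group links that ring to the methyl ester. Partner B is a three-membered ring of C4, O1 and O2, and its carbon carries only hydrogens. On the product side O2 sits on N8, while O1 and C4 leave as formaldehyde. By the drawing, N8-O2 forms, O2-O1 breaks and O2-C4 breaks, and O1-C4 rises to a double bond.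

The forecaster judged N8 a moderate nucleophile. The forecaster reasoned that the ester side chain would withdraw a little density from the ring by induction and would lower that nucleophilicity only slightly. The forecaster assumed that the bare carbon of partner B would put nothing in the way of the approach. From these points the forecaster inferred a figure for the barrier.

The forecaster reasoned that O2-O1 would be the weakest bond and would break first. It expected O2-O1 to be stretched past its ring value at the transition state. The forecaster expected O2-C4 to have hardly begun to lengthen by then, because formaldehyde should form only once O2 had largely left O1. The forecaster reasoned that a strongly downhill step should have a transition state resembling the reactants, and it concluded that the saddle point would be early.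

Now the energies. What follows is electronic energy at ωB97M-V/def2-TZVP on geometries from B3LYP-D3(BJ)/def2-SVP in the gas phase, with each barrier counted from the separated molecules, wherever nothing else is named. Between the two sides of the step lies a reaction energy that comes to -27.2 kcal/mol between the separate, relaxed molecules of the two sides, in electronic energy at ωB97M-V/def2-TZVP//B3LYP-D3(BJ)/def2-SVP in the gas phase. For the climb, one set of structures, the saddle point and the minima on both sides as optimised at B3LYP-D3(BJ)/def2-SVP, gives a barrier in electronic energy above the separated molecules in the gas phase of 9.4 kcal/mol at B3LYP-D3(BJ)/def2-SVP, 9.7 kcal/mol at B3LYP-D3(BJ)/def2-TZVP, 23.5 kcal/mol at M06-2X/6-31G(d), 13.1 kcal/mol at PBE0-D3(BJ)/def2-SVP and 20.1 kcal/mol at ωB97M-V/def2-TZVP. The blind forecast of 12.0 kcal/mol for the barrier in electronic energy above the separated molecules at ωB97M-V/def2-TZVP//B3LYP-D3(BJ)/def2-SVP in the gas phase lies 8.1 kcal/mol under the calculated value.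

Bending the two partners into their saddle-point shapes has a price, and the electronic distortion energy of partner A at B3LYP-D3(BJ)/def2-SVP in the gas phase, 1.6 kcal/mol, is smaller than that of partner B, 32.9 kcal/mol. The bent partners then meet with an electronic interaction energy of -25.2 kcal/mol between the two distorted partners at the transition state at B3LYP-D3(BJ)/def2-SVP in the gas phase. On the orbital side, the gap from the HOMO of partner B to the LUMO of partner A at B3LYP-D3(BJ)/def2-SVP, 6.8 eV, is larger than the gap from the HOMO of partner A to the LUMO of partner B at B3LYP-D3(BJ)/def2-SVP, 6.1 eV.

Now to the bonds themselves, beginning in the ring. Partner B has O2-O1 at 1.49 Å at the reactant end of the path, and the saddle point opens this to O2-O1 at 1.95 Å at the transition state. The forecast of 1.85 Å for O2-O1 is 0.10 Å shorter than the calculated value and counts as a hit. The other ring bond on O2 goes from O2-C4 at 1.38 Å at the reactant end of the path to O2-C4 at 1.45 Å at the transition state. The forecast of 1.48 Å for O2-C4 is 0.03 Å longer than the calculated value and counts as a hit. The new bond on the nitrogen has N8-O2 at 1.78 Å, and the product has N8-O2 at 1.28 Å at the product end of the path.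

The saddle point carries a single imaginary frequency of 446i cm-1, and the path runs in one stage.

Next comes the electron count. Charges are IAO charges and bond orders are Wiberg bond orders in the IAO basis, at B3LYP-D3(BJ)/def2-SVP. Between the two molecules, partner A has given up 0.49 e of charge at the transition state. The nitrogen goes from a charge of -0.29 e on N8 at the reactant end of the path to a charge of 0.00 e on N8 at the transition state. The departing ring oxygen goes from a charge of -0.23 e on O1 at the reactant end of the path to a charge of -0.48 e on O1 at the transition state.

The optimised saddle point has an N8-O2 bond order of 0.51, an O2-O1 bond order of 0.44 and an O2-C4 bond order of 0.84. How far has each bond come? O2-O1 has made 56% of its change in bond order, while N8-O2 has made 41% of its change in bond order. O2-C4 has made 14% of its change in bond order. On average the three forming and breaking bonds stand at 37% of their change in bond order. On where the saddle point lies along the path: the blind forecast that the transition state would be early holds: the saddle point is early.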